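`COC(=O)[C:9](=[CH2:3])[CH2:1][O:7][S@:2](=O)c1ccccc1`

A: Five atoms make up the ring in which the bonds change: C3, C9, C1, O7 and S2. Here is the step as drawn: `COC(=O)[C:9](=[CH2:3])[CH2:1][O:7][S@:2](=O)c1ccccc1>>COC(=O)[C:9]([CH2:3][S:2](=O)(c1ccccc1)=[O:7])=[CH2:1]`.

B: Read it off for me. What is attached to what on the left?

A: C9 carries the ester group and stands between two methylene carbons, C3 and C1. C3 is the alkene end. C1 is joined to O7, O7 is joined to S2, and S2 also holds a second oxygen and the phenyl ring.

B: And on the right?

A: S2 is bonded to C3 and holds both oxygens, and the phenyl ring stays on it. C3-S2 forms and C1-O7 breaks. C3-C9 drops to a single bond, C9-C1 rises to a double bond, and O7-S2 rises to a double bond.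

A: As drawn, from left to right, this step is a [2,3] rearrangement of an allyl sulfinate to an allyl sulfone.

B: That leaves questions about the energy. How high is the saddle point, and from which starting point is that height counted?

A: Unless the sentence names something else, read every energy as electronic energy at ωB97M-V/def2-TZVP on geometries from B3LYP-D3(BJ)/def2-SVP in the gas phase and every barrier as measured from the reactant at its lowest located minimum. The step then has a barrier of 33.0 kcal/mol above the reactant at its lowest located minimum, in electronic energy at ωB97M-V/def2-TZVP//B3LYP-D3(BJ)/def2-SVP in the gas phase.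

B: Does the path itself offer another starting point?

A: It does: the minimum at the reactant end of the path. Counted from there, the step has a barrier of 30.8 kcal/mol above the minimum at the reactant end of the path, in electronic energy at ωB97M-V/def2-TZVP//B3LYP-D3(BJ)/def2-SVP in the gas phase.

B: What does the same saddle point give at other levels?

A: Level after level on the same structures (the saddle point and the minima on both sides, from B3LYP-D3(BJ)/def2-SVP), the barrier in electronic energy above the reactant at its lowest located minimum in the gas phase reads 34.0 kcal/mol at B3LYP-D3(BJ)/def2-SVP, 26.9 kcal/mol at B3LYP-D3(BJ)/def2-TZVP, 38.7 kcal/mol at M06-2X/6-31G(d) and 33.0 kcal/mol at ωB97M-V/def2-TZVP.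

B: And how does each shift look against the level of the geometries?

A: Going from B3LYP-D3(BJ)/def2-SVP to B3LYP-D3(BJ)/def2-TZVP//B3LYP-D3(BJ)/def2-SVP, in electronic energy in the gas phase, lowers the barrier, counted from the reactant at its lowest located minimum, by 7.1 kcal/mol. Going from B3LYP-D3(BJ)/def2-SVP to M06-2X/6-31G(d)//B3LYP-D3(BJ)/def2-SVP, in electronic energy in the gas phase, raises the barrier, counted from the reactant at its lowest located minimum, by 4.7 kcal/mol.

B: Where does the step lead?

A: The step has a reaction energy that comes to 0.7 kcal/mol between the minima at the two ends of the path, in electronic energy at B3LYP-D3(BJ)/def2-SVP in the gas phase. It has a reaction energy that comes to -12.5 kcal/mol between the minima at the two ends of the path, in electronic energy at ωB97M-V/def2-TZVP//B3LYP-D3(BJ)/def2-SVP in the gas phase.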